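Starting from the two structures, how does this step run along its path, where does its transition state lie, and how high is its barrier?

In `COC(=O)C[C:7]#[N+:4][S-:3]` the carbon C7 carries a methylene group, and that methylene group carries the ester group. C7 is bonded to N4, which bears the formal positive charge, and N4 is bonded to S3, which bears the formal negative charge. In `CO/[CH:6]=[CH:9]/C` the alkene carbon C6 carries the methoxy group and the alkene carbon C9 carries the methyl group. The step as drawn is `COC(=O)C[C:7]#[N+:4][S-:3].CO/[CH:6]=[CH:9]/C>>COC(=O)C[C:7]1=[N:4][S:3][C@@H:9](C)[C@@H:6]1OC`.

As drawn, from left to right, this step is a 1,3-dipolar cycloaddition of a nitrile sulfide to an alkene.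

Reading the two sides against each other, two bonds form: C7 meets C6, the carbon with the methoxy group, and S3 meets C9, the carbon with the methyl group. C6-C9 drops to a single bond, and C7-N4 is drawn triple on the left and double on the right. In `COC(=O)C[C:7]1=[N:4][S:3][C@@H:9](C)[C@@H:6]1OC` C7 is double-bonded to N4, N4 is bonded to S3, S3 to C9, C9 to C6, and C6 is bonded to C7. The methylene group with the ester stays on C7, outside the ring. The product as drawn holds a five-membered ring.

The position of the transition state and the height of the barrier cannot be read off the drawing, and they are taken in turn along the path from the reactant end to the product end. Along the path the bonds change in one stage. The atoms to watch are C7 and C6, and S3 and C9. Unless something else is named, an energy here is an electronic energy at B3LYP-D3(BJ)/def2-SVP in the gas phase, and a barrier is counted from the complex of the two partners. Bond orders are Wiberg bond orders in the IAO basis.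

Where on the path does the transition state lie? The transition state comes at 32% of the stretch of the path in which the bonds change. Judged by how far the bond changes have come, the transition state is early.

How far apart do C7 and C6 stand at that point, and how far apart S3 and C9? 32% into the stretch of the path in which the bonds change, the electronic energy at B3LYP-D3(BJ)/def2-SVP in the gas phase stands at 16.8 kcal/mol above the complex of the two partners; C7-C6 is 2.14 Å long (bond order 0.33), S3-C9 is 2.78 Å long (0.26).

How high is the barrier? The calculation gives a 16.8 kcal/mol barrier in electronic energy above the complex of the two partners at B3LYP-D3(BJ)/def2-SVP in the gas phase. Beside it stands a 20.1 kcal/mol barrier in electronic energy above the complex of the two partners at ωB97M-V/def2-TZVP//B3LYP-D3(BJ)/def2-SVP in the gas phase.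

The next look goes again to C7-C6 and S3-C9. 98% into the stretch of the path in which the bonds change, the electronic energy at B3LYP-D3(BJ)/def2-SVP in the gas phase stands at 20.3 kcal/mol below the complex of the two partners; C7-C6 is 1.54 Å long (bond order 0.94), S3-C9 is 2.14 Å long (0.86).

At 98% of that stretch the path is not yet at its end: the energy there lies 11.4 kcal/mol above the minimum at the product end of the path. Computed for the step is a -31.7 kcal/mol reaction energy in electronic energy between the minima at the two ends of the path at B3LYP-D3(BJ)/def2-SVP in the gas phase. On the same geometries the more reliable ωB97M-V/def2-TZVP gives this step a reaction energy of -41.5 kcal/mol.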